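How high is the barrier when a tertiary amide like these turns about its carbon-nitrogen bond? Take the drawings first, and read the atoms around the axis before any energy. Here is molecule A, `c1[c:1]([cH:2]cc(c1)-c1ccccn1)[C:4](=[O:6])[N:5]([CH2:3]COC)[CH2:7]C(=O)Nc1cc(cc(c1)F)F`, and here is molecule B, `c1c(n2c(C[NH:8]C([CH2:9][N:11]([CH3:13])[C:14]([CH3:10])=[O:12])=O)cnc2s1)-c1ccc(Br)cc1`.

In each the step is a rotation around the bond from carbon to nitrogen in a tertiary amide.

At the moving part the drawings share a pattern: a carbonyl carbon carries its oxygen, a carbon substituent and the amide nitrogen, and that nitrogen carries a pair of carbon groups and no hydrogen. In molecule A the carbonyl carbon is C4 with O6, and N5 holds C3 and C7. In molecule B the carbonyl carbon is C14 with O12, and N11 holds C13 and C9. The differences begin on those same atoms. C4 is joined through C1 to a benzene ring that bears a pyridine ring, whereas C14 carries the methyl group C10. C3 starts a methoxyethyl chain, and C7 is a methylene leading to a further amide carbonyl, whose nitrogen sits on a fluorine-bearing benzene ring. C13 is a methyl group, and C9 is a methylene leading to a further amide carbonyl, whose nitrogen bears H8 and a methylene on a fused ring system with a bromophenyl group.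

The source of both energies and geometries is OrbMol v2 (a neural network potential).

Each figure below belongs to a named point on the path: the outset, the top, the finish.

Barriers start from the starting form, as gas-phase electronic energy.

The calculation shows an 11.6 kcal/mol barrier for molecule A.

A single starting conformer stands behind each barrier.

The step of molecule A ends 2.8 kcal/mol above its start. That leaves a barrier of 8.8 kcal/mol for the way back of molecule A.

Now turn from energy to geometry, atom by atom. At the outset C3 of molecule A stands on the side of O6, and at the finish C7 does. The dihedral angle O6-C4-N5-C3 of molecule A goes from about 0° at the outset to 65° at the top and to about -160° at the finish, and the torsion O6-C4-N5-C7 of molecule A is about -150° at the outset, -62° at the top and about 10° at the finish. At the top both groups on N5 of molecule A lean toward O6, one on each face of the carbonyl plane. C4-N5 of molecule A reads 1.45 Å at the top, against 1.38 Å at the outset and 1.37 Å at the finish. At the outset the sum of the three bond angles at N5 of molecule A is 354°, at the top about 335°, at the finish 360°. At the top C4-C1 of molecule A comes to 1.49 Å; it is 1.50 Å at the outset and 1.50 Å at the finish, and C4-O6 of molecule A moves from 1.22 Å through 1.21 Å at the top to 1.22 Å. The group joined through C4-C1 of molecule A turns as well, and the departure from flat about C4-C1 of molecule A moves from about 40° through about 0° at the top to about 50°.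

OrbMol v2 imitates ωB97M-V in def2-TZVPD.

Now go through the other drawing in the same order. Its step carries a barrier of 16.7 kcal/mol for molecule B. End minus start of molecule B comes to 0.6 kcal/mol, and the two count as level. The side of O12 of molecule B is held by C13 at the outset and by C9 at the finish. At the outset the dihedral angle O12-C14-N11-C13 of molecule B is about 5°, at the top 70°, at the finish about -175°, and the torsion O12-C14-N11-C9 of molecule B is about 175° at the outset, -69° at the top and about -10° at the finish. At the top both groups on N11 of molecule B lean toward O12, one on each face of the carbonyl plane. C14-N11 of molecule B moves from 1.37 Å through 1.44 Å at the top to 1.37 Å. The total of the bond angles around N11 of molecule B moves from 360° through about 345° at the top to 359°. C14-C10 of molecule B goes from 1.51 Å at the outset to 1.50 Å at the top and to 1.51 Å at the finish, and C14-O12 of molecule B moves from 1.22 Å through 1.21 Å at the top to 1.22 Å.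

A single saddle point was located in each molecule, and others may exist.

Recall H8 on the neighbouring amide nitrogen, reached from N11 through C9 and the carbonyl carbon. The contact H8···O12 of molecule B moves from 3.5 Å through 1.9 Å at the top to 3.3 Å.

Molecule A passes over a barrier 5.1 kcal/mol lower than that of molecule B.

Set the drawings beside those figures: a benzene ring on C4, a methyl group on C14, a methoxyethyl chain on N5, a methyl group on N11.

These molecules differ in more than the groups beside the axis.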